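I read the drawing first: `COc1cccc([C:4]#[N+:5][CH-:9]/[CH:6]=[CH:8]/C)c1>>COc1cccc([C:4]2=[N:5][CH:9]=[CH:6][C@@H:8]2C)c1`. C4 carries an aryl ring, and a methoxy group stands meta to C4 on that ring. C4 is triply bonded to N5, which bears the formal plus charge. N5 is joined to C9, which bears the formal minus charge. C9 is joined to C6, C6 is doubly bonded to C8, and C8 carries the methyl group.

As drawn, from left to right, this step is a 1,5-electrocyclisation of a C-vinyl nitrile ylide.

I list the changes. C4-C8 forms. C6-C8 drops to a single bond. C9-C6 rises to a double bond. C4-N5 drops from a triple to a double bond. The product holds a five-membered ring.

I have three questions. How close do C4 and C8 stand at the transition state? How far has the new bond come there? How high is the climb?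

I take the geometry now. The saddle point has a single imaginary frequency of 286i cm-1, and I read C4-C8 at 2.44 Å at the transition state. For the closed ring I note C4-C8 at 1.52 Å at the product end of the path.

Next, the extent of change. The bond orders are of Wiberg's kind, in the IAO basis and the charges are IAO charges, at B3LYP-D3(BJ)/def2-SVP. C4-C8 stands at 25% of its change in bond order at the transition state. The transition state shows C4-C8 with a bond order of 0.31. Around the ring, I find C9-C6 with a bond order of 1.35, C6-C8 with a bond order of 1.54 and C9-N5 with a bond order of 1.40.

What charge does each end of the new bond carry on the way? At one end I find C4 with a charge of -0.06 e at the reactant end of the path and C4 with a charge of 0.01 e at the transition state. At the other end I find C8 with a charge of -0.14 e at the reactant end of the path and C8 with a charge of -0.15 e at the transition state.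

I can place the saddle point now. This is an early transition state. Along the path the bonds change in one stage.

Now the energy. Unless something else is named, barriers are counted from the minimum at the reactant end of the path and given in enthalpy, in the gas phase, at ωB97M-V/def2-TZVP//B3LYP-D3(BJ)/def2-SVP. The calculation gives an 8.0 kcal/mol barrier at ωB97M-V/def2-TZVP//B3LYP-D3(BJ)/def2-SVP in the gas phase, in enthalpy, above the minimum at the reactant end of the path.

Where does the step end? I finish with a -47.7 kcal/mol reaction energy at ωB97M-V/def2-TZVP//B3LYP-D3(BJ)/def2-SVP in the gas phase, in enthalpy, between the minima at the two ends of the path.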